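`CC(C)/[CH:7]=[S+:9]/[O-:8].CS(=O)(=O)/[CH:6]=[CH:2]/C`

Two bonds have to be made here, C7-C2 and O8-C6; find their atoms in the reaction as drawn: `CC(C)/[CH:7]=[S+:9]/[O-:8].CS(=O)(=O)/[CH:6]=[CH:2]/C>>CC(C)[C@@H:7]1[S:9][O:8][C@H:6](S(C)(=O)=O)[C@H:2]1C`. What has to be broken? Nothing outright: C7-S9 drops to a single bond and C2-C6 drops to a single bond. Look at who carries what. C7 bears the isopropyl group, S9 bears O8, C6 bears the methylsulfonyl group and C2 bears the methyl group.

The step drawn here, read from left to right, is a 1,3-dipolar cycloaddition of a sulfine (a thiocarbonyl oxide) to an alkene.

The saddle point and the minima on both sides were optimised at B3LYP-D3(BJ)/def2-SVP. At that saddle point the reacting atoms form a ring of five atoms, and its shape is endo. Every other level you will meet here is a single point on those geometries. You have two open questions: how high is the barrier, and how far does the number differ from level to level?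

Barriers are counted from the separated molecules; unless something else is named they are given in electronic energy, in the gas phase, at B3LYP-D3(BJ)/def2-SVP. For the step in front of you, the calculation gives a 4.3 kcal/mol barrier in electronic energy above the separated molecules at B3LYP-D3(BJ)/def2-SVP in the gas phase. Beside it you can write a reaction energy in electronic energy between the separate, relaxed molecules of the two sides at B3LYP-D3(BJ)/def2-SVP in the gas phase that comes to -47.1 kcal/mol.

Start with the level whose name differs in the basis set alone. What does it give? You get a 6.3 kcal/mol barrier in electronic energy above the separated molecules at B3LYP-D3(BJ)/6-31G(d)//B3LYP-D3(BJ)/def2-SVP in the gas phase. For the two sides, the calculation has a reaction energy in electronic energy between the separate, relaxed molecules of the two sides at B3LYP-D3(BJ)/6-31G(d)//B3LYP-D3(BJ)/def2-SVP in the gas phase that comes to -43.4 kcal/mol. Now the shift: going from B3LYP-D3(BJ)/def2-SVP to B3LYP-D3(BJ)/6-31G(d)//B3LYP-D3(BJ)/def2-SVP, in electronic energy in the gas phase, raises the barrier, counted from the separated molecules, by 2.0 kcal/mol.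

Return to the basis set of the geometry's own level. Here you find a 4.4 kcal/mol barrier in electronic energy above the separated molecules at PBE0-D3(BJ)/def2-SVP//B3LYP-D3(BJ)/def2-SVP in the gas phase. The two sides stand apart by a reaction energy in electronic energy between the separate, relaxed molecules of the two sides at PBE0-D3(BJ)/def2-SVP//B3LYP-D3(BJ)/def2-SVP in the gas phase that comes to -53.2 kcal/mol. And the shift? Going from B3LYP-D3(BJ)/def2-SVP to PBE0-D3(BJ)/def2-SVP//B3LYP-D3(BJ)/def2-SVP, in electronic energy in the gas phase, moves the barrier, counted from the separated molecules, by 0.1 kcal/mol, which counts as about the same.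

The same basis set comes with the next level, which yields a 10.9 kcal/mol barrier in electronic energy above the separated molecules at ωB97X-D/def2-SVP//B3LYP-D3(BJ)/def2-SVP in the gas phase. Write next to it a reaction energy in electronic energy between the separate, relaxed molecules of the two sides at ωB97X-D/def2-SVP//B3LYP-D3(BJ)/def2-SVP in the gas phase that comes to -51.1 kcal/mol. Going from B3LYP-D3(BJ)/def2-SVP to ωB97X-D/def2-SVP//B3LYP-D3(BJ)/def2-SVP, in electronic energy in the gas phase, raises the barrier, counted from the separated molecules, by 6.6 kcal/mol.

Two levels remain, and they share a basis set. The calculation now arrives at an 18.8 kcal/mol barrier in electronic energy above the separated molecules at M06-2X/def2-TZVP//B3LYP-D3(BJ)/def2-SVP in the gas phase. For the two sides you read a reaction energy in electronic energy between the separate, relaxed molecules of the two sides at M06-2X/def2-TZVP//B3LYP-D3(BJ)/def2-SVP in the gas phase that comes to -34.8 kcal/mol. Its shift comes next: going from B3LYP-D3(BJ)/def2-SVP to M06-2X/def2-TZVP//B3LYP-D3(BJ)/def2-SVP, in electronic energy in the gas phase, raises the barrier, counted from the separated molecules, by 14.5 kcal/mol.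

And the last level? It brings an 18.9 kcal/mol barrier in electronic energy above the separated molecules at ωB97M-V/def2-TZVP//B3LYP-D3(BJ)/def2-SVP in the gas phase. Set beside that a reaction energy in electronic energy between the separate, relaxed molecules of the two sides at ωB97M-V/def2-TZVP//B3LYP-D3(BJ)/def2-SVP in the gas phase that comes to -34.4 kcal/mol. Finally, going from B3LYP-D3(BJ)/def2-SVP to ωB97M-V/def2-TZVP//B3LYP-D3(BJ)/def2-SVP, in electronic energy in the gas phase, raises the barrier, counted from the separated molecules, by 14.6 kcal/mol.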